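`C[CH2:6][OH:1].FC(F)[C:3](c1ccccc1Cl)=[O:8]`

Let us begin with what stands on the board. C3 is a ketone carbon: it carries O8, a difluoromethyl group and a phenyl ring with a chlorine ortho to the point of attachment. C6 is an alcohol carbon: it carries a methyl group, the hydroxyl oxygen O1 with its H1, and H6 among its hydrogens. We write the step as `C[CH2:6][OH:1].FC(F)[C:3](c1ccccc1Cl)=[O:8]>>C[CH:6]=[O:1].FC(F)[C@H:3](c1ccccc1Cl)[OH:8]`. The step drawn here, read from left to right, is an uncatalysed transfer of two hydrogens from an alcohol to a carbonyl group. Two bonds form, H6-C3 and H1-O8, and two break, H6-C6 and O1-H1. C6-O1 rises to a double bond and C3-O8 drops to a single bond.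

The forecaster reasoned that the two hydrogens would move through a single cycle with no metal or acid to polarize the carbonyl. The forecaster reasoned that this cycle would develop charge separation at the saddle point because H6 would leave as a hydride and H1 as a proton. The forecaster expected the difluoromethyl group to make C3 more electrophilic. The forecaster thought the chlorine would twist the ring out of the carbonyl plane and weaken conjugation. The forecaster judged this alcohol to be a poor hydride donor. The forecaster concluded that the substituents would only partly offset the cost of the cycle. The forecaster assumed that oxidising a primary alcohol while reducing a ketone would normally be uphill. The forecaster reasoned that this fluorinated and deconjugated ketone should gain on becoming an alcohol. The forecaster concluded that the step should be downhill overall.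

Now we fix a convention: unless something else is named, an energy here is an electronic energy at ωB97M-V/def2-TZVP on geometries from B3LYP-D3(BJ)/def2-SVP in the gas phase and a barrier is counted from the separated molecules. For the saddle point, the calculation gives a 23.5 kcal/mol barrier in electronic energy above the separated molecules at ωB97M-V/def2-TZVP//B3LYP-D3(BJ)/def2-SVP in the gas phase. Turning to that height, the blind forecast of 42.0 kcal/mol for the barrier in electronic energy above the separated molecules at ωB97M-V/def2-TZVP//B3LYP-D3(BJ)/def2-SVP in the gas phase was 18.5 kcal/mol too high.

Let us walk through the kinds of energy. Next on the board comes a 20.4 kcal/mol barrier in electronic energy with zero-point energy above the separated molecules at ωB97M-V/def2-TZVP//B3LYP-D3(BJ)/def2-SVP in the gas phase. Then we write a 19.7 kcal/mol barrier in enthalpy above the separated molecules at ωB97M-V/def2-TZVP//B3LYP-D3(BJ)/def2-SVP in the gas phase. The free energy enters as a 33.1 kcal/mol barrier in free energy (harmonic, 1 atm) above the separated molecules at ωB97M-V/def2-TZVP//B3LYP-D3(BJ)/def2-SVP in the gas phase. Treating the low modes brings us to a 33.8 kcal/mol barrier in free energy (low modes after Grimme, 1 atm) above the separated molecules at ωB97M-V/def2-TZVP//B3LYP-D3(BJ)/def2-SVP in the gas phase. For dissolved molecules the standard state of a free energy is a concentration of a mole per litre. On that footing we have a 31.2 kcal/mol barrier in free energy (harmonic, 1 M) above the separated molecules at ωB97M-V/def2-TZVP//B3LYP-D3(BJ)/def2-SVP in the gas phase. With the low modes treated as well, we reach a 31.9 kcal/mol barrier in free energy (low modes after Grimme, 1 M) above the separated molecules at ωB97M-V/def2-TZVP//B3LYP-D3(BJ)/def2-SVP in the gas phase.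

From where do we count? So far we have started from the separated molecules. The two partners also form a complex, and the count can start there. From that zero we read a 28.5 kcal/mol barrier in electronic energy above the complex of the two partners at ωB97M-V/def2-TZVP//B3LYP-D3(BJ)/def2-SVP in the gas phase. The same zero carries a 26.5 kcal/mol barrier in free energy (harmonic, 1 M) above the complex of the two partners at ωB97M-V/def2-TZVP//B3LYP-D3(BJ)/def2-SVP in the gas phase.

Now for the distance between the two zeros themselves. Counted from the complex of the two partners the barrier in electronic energy at B3LYP-D3(BJ)/def2-SVP in the gas phase is 8.5 kcal/mol higher than counted from the separated molecules. One caution: in a basis of this size each partner borrows the other's basis functions once the two are close, which lowers the complex and the transition state by a few kcal/mol against the separated molecules (basis-set superposition).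

Last, we ask where the step leads. We write a -10.6 kcal/mol reaction energy in electronic energy between the minima at the two ends of the path at ωB97M-V/def2-TZVP//B3LYP-D3(BJ)/def2-SVP in the gas phase. We also note a -10.2 kcal/mol reaction energy in electronic energy between the minima at the two ends of the path at B3LYP-D3(BJ)/def2-SVP in the gas phase. The calculation has a -7.3 kcal/mol reaction energy in electronic energy between the separate, relaxed molecules of the two sides at ωB97M-V/def2-TZVP//B3LYP-D3(BJ)/def2-SVP in the gas phase. The blind forecast of -5.0 kcal/mol for the reaction energy in electronic energy between the separate, relaxed molecules of the two sides at ωB97M-V/def2-TZVP//B3LYP-D3(BJ)/def2-SVP in the gas phase was 2.3 kcal/mol too high.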